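What does this beta-lactone break into, and what margin should I keep on the barrier of a further reaction of its class?

Let us begin with the groups on the reacting atoms, as the drawing gives them: `CC[C@:4]1(C2CCC2)[CH2:2][C:7](=O)[O:9]1>>CC[C:4](C1CCC1)=[CH2:2].O=[C:7]=[O:9]`. As drawn, from left to right, this step is a loss of carbon dioxide from a beta-lactone ([2+2] cycloreversion to an alkene).

Look at the left-hand molecule, which carries no formal charge. Its lactone ring has four members, C4, C2, C7 and O9, in that order around the ring. C4 bears no hydrogen: its four neighbours are an ethyl group, a cyclobutyl group, C2 and O9, and it is drawn as a stereocentre. C2 is a methylene group, and its two ring neighbours are C4 and C7. C7 is the carbonyl carbon: it holds a double bond to an oxygen outside the ring and a single bond to O9, so C7 and O9 make up the ester link. The ethyl and cyclobutyl groups carry no labels, and their own bonds stand unchanged on both sides of the arrow.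

Now read the right-hand side. Two ring bonds break, C2-C7 and C4-O9, and these two share no atom. The other two ring bonds stay in place, and each gains a bond order: C2-C4 rises to a double bond, and O9-C7 rises to a double bond. The lactone ring is gone, and two molecules stand in its place. Of the nine carbons, eight make up the new alkene, where C4 bears the ethyl and cyclobutyl groups and is no longer a stereocentre, while C2 is a methylene end. C7 leaves as the carbon of carbon dioxide, with double bonds to O9 and to the former carbonyl oxygen.

In this class one molecule passes through the saddle point; level, geometries and harmonic frequencies: B3LYP-D3(BJ)/def2-SVP, gas phase; both barriers count from the reactant at its lowest located minimum. Added here is the change in zero-point energy, the energy that a molecule's vibrations keep even at absolute zero. A correction of -2.4 kcal/mol leads from 31.9 kcal/mol in electronic energy to 29.5 kcal/mol with zero-point energy. In the 170 reactions counted for this class the median correction is -2.4 kcal/mol, four in five from -2.8 kcal/mol to -2.0 kcal/mol. For a further reaction of the class: its electronic barrier less 2.4 kcal/mol, margin 0.4 kcal/mol: enough in at least four of five counted reactions. Here: 29.5 kcal/mol with the median correction, 29.5 kcal/mol by the calculation: 0.0 kcal/mol apart, inside the margin.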